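`CN(C)C(=O)[C:9]#[N+:1][S-:7].CC(C)(C)[C:8]#[CH:6]`

As drawn, a dimethylamide group sits on C9 of `CN(C)C(=O)[C:9]#[N+:1][S-:7]`, attached through its carbonyl carbon, and a tert-butyl group sits on C8 of `CC(C)(C)[C:8]#[CH:6]`. C6, at the other end of that molecule's triple bond, carries one hydrogen. In the first molecule, C9 has a triple bond to N1, and N1 has a single bond to the terminal S7. The drawing places a positive formal charge on N1 and a negative formal charge on S7, and the molecule as a whole is neutral. The three atoms C9, N1 and S7 thus make an open chain with C9 and S7 as its ends. The second molecule, tert-butylacetylene or `[CH:6]#[C:8]C(C)(C)C`, contributes the two carbons of its triple bond, C8 and C6. The reaction as a whole is `CN(C)C(=O)[C:9]#[N+:1][S-:7].CC(C)(C)[C:8]#[CH:6]>>CN(C)C(=O)[c:9]1[n:1][s:7][cH:6][c:8]1C(C)(C)C`.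

In this step C9-C8 forms and S7-C6 forms, joining each end of the chain to one end of the triple bond. C9-N1 and C8-C6, each drawn as a triple bond in the reactants, both become bonds of the new ring. The product, `CN(C)C(=O)[c:9]1[n:1][s:7][cH:6][c:8]1C(C)(C)C`, is an isothiazole: a five-membered ring of three carbons, one nitrogen and one sulfur. Read around the ring, the sequence is C9, N1, S7, C6, C8 and back to C9. The dimethylamide group stays on C9, which now stands between N1 and C8. The tert-butyl group stays on C8, between C9 and C6. C6 keeps its hydrogen and is bonded to S7, and S7 is bonded to N1 and C6. The two substituents therefore end up on neighbouring ring carbons, and the hydrogen-bearing ring carbon lies next to sulfur.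

59 reactions that we have computed ourselves make up a card of this reaction's class: each, as drawn, a 1,3-dipolar cycloaddition of a nitrile sulfide to an alkyne, each with a path that joins its two ends; all of them vary in the group on the nitrile sulfide's carbon and in the group on the triple bond. A barrier counts from the separated molecules; all energies are electronic, at ωB97M-V/def2-TZVP//B3LYP-D3(BJ)/def2-SVP in the gas phase. From 5.0 kcal/mol to 13.3 kcal/mol run the middle eight tenths of the card's barriers; the median of all is 6.8 kcal/mol. Tried on its own members, each left out in turn, the median of the others misses the calculated barrier by 3.2 kcal/mol on the mean; 37% of these estimates lie within two kcal/mol. Made without this reaction, the estimate is 6.8 kcal/mol. The barrier from the calculation itself is 11.6 kcal/mol. This barrier lies inside the span in which eight of ten of the card's barriers lie. The estimate is 4.8 kcal/mol too low; this miss is larger than the card's mean error, 3.2 kcal/mol. At the saddle point, C9-C8: between 2.31 Å and 2.45 Å in eight of ten of the card's reactions, 2.40 Å by the card's estimate, 2.39 Å in the calculation; S7-C6: between 2.55 Å and 2.75 Å in eight of ten of the card's reactions, 2.65 Å by the card's estimate, 2.66 Å in the calculation. The saddle point is early, judged by how far the bond changes have come.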